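What can be read off the drawn structures, with no number in hand? The acid `C[C:2](=O)[OH:3]` has a carbon C2 that bears a methyl group, a doubly bonded oxygen and the hydroxyl oxygen O3. Its partner `N[CH:8](N)O` has a carbon C8 that bears two amino groups, a hydroxyl group and the hydrogen H8. In the products, `C[C:2](=O)[C:8](N)(N)O` and `[OH2:3]`, C8 is joined to C2, and the former H8 sits on O3. Four bonds are involved. C8-C2 forms and H8-O3 forms. C8-H8 breaks and C2-O3 breaks. The four reacting atoms make up a ring of four atoms at the transition state, and nothing else in the drawing takes part.

What would one expect from that alone? The forecaster reasoned that a hydrogen passing directly from carbon to oxygen is badly matched to its acceptor. It reasoned that a proton leaving C8 would put negative charge on a carbon with three electronegative neighbours, and that O3 would not want a hydride. The forecaster concluded that the barrier should be high. As to the sequence, the forecaster pictured C8 attacking C2 while the bond from C2 to O3 would still be intact. It thought that this bond would let go only once the hydrogen had largely arrived at O3. The forecaster inferred that the transition state would be late, and that the path would run in two stages: bond making with the hydrogen shift, then the loss of the leaving oxygen.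

What has to be fixed so that an energy means anything? The convention: barriers are counted from the complex of the two partners; unless something else is named they are given in electronic energy, in the gas phase, at B3LYP-D3(BJ)/def2-SVP. And for the bonds, the charges are IAO charges and the bond orders are of Wiberg's kind, in the IAO basis.

Where do the four atoms stand at the reactant end of the stretch? The calculation finds that at 2% of the stretch of the path in which the bonds change the electronic energy at B3LYP-D3(BJ)/def2-SVP in the gas phase is 25.7 kcal/mol above the complex of the two partners, with C8-C2 at 2.55 Å (bond order 0.02), H8-O3 at 1.83 Å (0.01), C8-H8 at 1.06 Å (0.83), C2-O3 at 1.39 Å (1.00).

How high is the top? The path passes over an 83.0 kcal/mol barrier in electronic energy above the complex of the two partners at B3LYP-D3(BJ)/def2-SVP in the gas phase. A second level on the same geometry gives an 85.3 kcal/mol barrier in electronic energy above the complex of the two partners at ωB97M-V/def2-TZVP//B3LYP-D3(BJ)/def2-SVP in the gas phase. On the height, the blind forecast of 62.0 kcal/mol for the barrier in electronic energy above the complex of the two partners at B3LYP-D3(BJ)/def2-SVP in the gas phase lies 21.0 kcal/mol under the calculated value.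

Where on the stretch does that top lie? In the calculation, the transition state lies at 46% of the stretch of the path in which the bonds change. The blind forecast that the transition state would be late does not hold: judged by how far the bond changes have come, the transition state is central.

Does the hydrogen leave one atom as it reaches the other? The computed path says that along the path C8-H8 and H8-O3 change together. And the leaving oxygen, does it wait for the hydrogen? Here along the path C2-O3 and H8-O3 change together. The carbon-carbon bond against the carbon-oxygen bond: the blind forecast that C8-C2 would change before C2-O3 along the path stays open: the calculation does not settle it. As for the number of stages, the forecast that the path would run in two stages does not hold: the path has a single stage.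

What remains to be looked at is the product side, where the question is how much of each old bond is left and where the new carbon-carbon contact stands. On that side, at 76% of the stretch of the path in which the bonds change the electronic energy at B3LYP-D3(BJ)/def2-SVP in the gas phase is 49.9 kcal/mol above the complex of the two partners, with C8-C2 at 1.91 Å (bond order 0.70), H8-O3 at 0.97 Å (0.80), C8-H8 at 2.19 Å (0.01), C2-O3 at 1.95 Å (0.23).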